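Which bonds have to be made and broken in `N/[C:9](=[NH+:6]/[CH3:4])[C@@H:7](O)[O-:2]>>[H]/[N:6]=[C:9](/N)[CH:7](O)[O:2][CH3:4]`? You have to make C4-O2 and break C4-N6. The steps of one class all share one pattern of changing bonds between the same elements; in this step a carbon-oxygen bond forms and a carbon-nitrogen bond breaks; the members are steps that start from one molecule, taken from a public data set and computed anew. The class takes in which changing bonds share an atom and leaves out all else in a structure; in size the members go up to 10 non-hydrogen atoms.

What do you have on the left? You have a single molecule built on two carbons, C9 and C7, joined to each other. C9 carries an amino group and is double-bonded to N6. N6 bears one hydrogen, the methyl carbon C4 and a formal positive charge. C7 carries one hydrogen, a hydroxyl group and O2, and O2 bears a formal negative charge. The two charges cancel, and the molecule as a whole is neutral.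

Which atom do the two changing bonds share? They share C4, the carbon of the methyl group, which starts on nitrogen and ends on oxygen. How far apart are those two atoms as drawn? N6 and O2 lie three bonds apart, through C9 and C7.

What is new on the right? O2 now bears C4, which gives a methoxy group on C7, and N6 bears a lone hydrogen beside C9. Neither N6 nor O2 carries a formal charge.

Counted from the minimum at the reactant end of the path: electronic energies, gas phase, geometries from B3LYP-D3(BJ)/def2-SVP throughout. +1.3 kcal/mol: by so much this step's barrier moves from B3LYP-D3(BJ)/def2-SVP, 66.8 kcal/mol, to ωB97M-V/def2-TZVP, 68.1 kcal/mol. Its class, 145 steps computed alike, has a median of +0.6 kcal/mol for that change, with eight of ten from -2.4 kcal/mol to +2.8 kcal/mol: this step lies inside that span. The class moves by +0.6 kcal/mol in the median, by less than its allowance; on a single step the median may help or not; for a next step of this class computed alike, add the class's median to its barrier at B3LYP-D3(BJ)/def2-SVP and allow 3.0 kcal/mol either way for the barrier at ωB97M-V/def2-TZVP: it held in eight of ten or more of these steps. With nothing added this step's barriers at B3LYP-D3(BJ)/def2-SVP and at ωB97M-V/def2-TZVP lie 1.3 kcal/mol apart; with the median added the sum reads 67.4 kcal/mol and misses by 0.7 kcal/mol: within the allowance. The 145 steps counted include this step.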